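The question asks how high the barrier of the step `CC[N-:6]/[N+:1](C)=[N:4]/C.C1[CH:3]=[CH:8]1>>CC[N:6]1[N:1](C)[N:4](C)[C@@H:3]2C[C@H:8]12` is and on what the quoted number depends.

In `CC[N-:6]/[N+:1](C)=[N:4]/C` the ethyl group sits on N6, a methyl group on the middle atom N1 and another methyl group on N4; N6 carries the formal negative charge and N1 the formal positive one. In `C1[CH:3]=[CH:8]1`, C3 and C8 are the doubly bonded carbons of a three-membered ring, each bearing one hydrogen and both bonded to the methylene group. Two bonds form, N4-C3 and N6-C8, and they close a five-membered ring of N1, N4, C3, C8 and N6 on the surviving three-membered ring. C3-C8 drops to a single bond and N4-N1 drops to a single bond. The step drawn here, read from left to right, is a 1,3-dipolar cycloaddition of an azimine to an alkene. At the transition state the reacting atoms form a ring of five atoms, and the shape is endo: the methylene group bonded to C3 and C8 points to the side of N1.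

From the structures alone, the forecaster reasoned that the alkene bond in so small a ring would be exceptionally weak and reactive. It expected that making C3 and C8 tetrahedral would release energy beyond the usual gain from two new nitrogen-carbon sigma bonds. Lone pairs on three adjacent nitrogens in the product were expected to repel one another. The forecaster concluded that the step should be strongly downhill, though less so than the ring alone would suggest. For the barrier, the forecaster reasoned that the azimine would be a reactive dipole with a small frontier-orbital gap to the alkene and that the intrinsic barrier should be low.

Unless something else is named, an energy here is an electronic energy at ωB97M-V/def2-TZVP on geometries from B3LYP-D3(BJ)/def2-SVP in the gas phase, and a barrier is counted from the separated molecules. The answer for this step is a 12.1 kcal/mol barrier in electronic energy above the separated molecules at ωB97M-V/def2-TZVP//B3LYP-D3(BJ)/def2-SVP in the gas phase. The blind forecast of 12.0 kcal/mol for the barrier in electronic energy above the separated molecules at ωB97M-V/def2-TZVP//B3LYP-D3(BJ)/def2-SVP in the gas phase lies 0.1 kcal/mol under the calculated value and counts as a hit.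

The saddle point stays the same while the level changes, and the number moves with it. Keeping the structures of the saddle point and of the minima on both sides as B3LYP-D3(BJ)/def2-SVP gave them, the barrier in electronic energy above the separated molecules in the gas phase is 7.6 kcal/mol at B3LYP-D3(BJ)/def2-SVP, 16.5 kcal/mol at B3LYP/6-31G(d), 6.6 kcal/mol at PBE0-D3(BJ)/def2-SVP, 10.0 kcal/mol at PBE0-D3(BJ)/def2-TZVP and 12.1 kcal/mol at ωB97M-V/def2-TZVP. The level that supplied the geometries serves as the reference for two shifts. Going from B3LYP-D3(BJ)/def2-SVP to B3LYP/6-31G(d)//B3LYP-D3(BJ)/def2-SVP, in electronic energy in the gas phase, raises the barrier, counted from the separated molecules, by 8.9 kcal/mol. In the same way, going from B3LYP-D3(BJ)/def2-SVP to PBE0-D3(BJ)/def2-TZVP//B3LYP-D3(BJ)/def2-SVP, in electronic energy in the gas phase, raises the barrier, counted from the separated molecules, by 2.4 kcal/mol.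

Where the step leads is the final part of the answer. The path ends at a -49.0 kcal/mol reaction energy in electronic energy between the minima at the two ends of the path at ωB97M-V/def2-TZVP//B3LYP-D3(BJ)/def2-SVP in the gas phase. The geometry level yields a -44.9 kcal/mol reaction energy in electronic energy between the minima at the two ends of the path at B3LYP-D3(BJ)/def2-SVP in the gas phase. The separated molecules of both sides give a -58.3 kcal/mol reaction energy in electronic energy between the separate, relaxed molecules of the two sides at ωB97M-V/def2-TZVP//B3LYP-D3(BJ)/def2-SVP in the gas phase. The blind forecast of -50.0 kcal/mol for the reaction energy in electronic energy between the separate, relaxed molecules of the two sides at ωB97M-V/def2-TZVP//B3LYP-D3(BJ)/def2-SVP in the gas phase lies 8.3 kcal/mol over the calculated value.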